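`C[C:2](C)=[N+:1]=[N-:4].C[C:3](C)=[CH2:5]>>C[C:2]1(C)[N:1]=[N:4][C:3](C)(C)[CH2:5]1`

`C[C:2](C)=[N+:1]=[N-:4].CO[C:3](C)=[CH2:5]>>CO[C@:3]1(C)[N:4]=[N:1][C:2](C)(C)[CH2:5]1`

The two reactions shown share their class: either one, taken from left to right as drawn, is a 1,3-dipolar cycloaddition of a diazo compound to an alkene.

One group tells the two alkenes apart: the methyl member has a methyl group on C3, and the methoxy member has a methoxy group on C3, joined through its oxygen. I read each reaction from its two ends. On the left-hand side of each member stand two separate molecules: the diazo compound, a chain C2, N1, N4 with a positive charge on N1 and a negative charge on N4, and the alkene, with its double bond between C3 and the methylene end C5. On the right-hand side stands one neutral molecule, a five-membered ring of C2, N1, N4, C3 and C5. The right-hand side has two bonds that the left-hand side lacks: C2-C5 forms and N4-C3 forms, and these two new bonds close the ring. C2-N1 drops to a single bond, and C5-C3 drops to a single bond. The changed group stands directly on an atom whose bonds change, on both sides: on the left-hand side on the alkene carbon C3, on the right-hand side on the ring carbon C3, which is bonded to N4 and C5.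

Right-hand side less left-hand side, taken between the separate, relaxed molecules of the two sides: that is either member's reaction energy; the structures of reactants and products were optimised once, at B3LYP-D3(BJ)/def2-SVP, and both levels use them; gas phase and electronic energy are common to the four reaction energies; two reaction energies within 1.0 kcal/mol of each other are too close to call; otherwise the more negative one is named as the lower. The methyl member's reaction energy at B3LYP-D3(BJ)/def2-SVP amounts to -36.2 kcal/mol, the methoxy member's to -32.6 kcal/mol; the methyl member's reaction energy is the lower of the two, by 3.6 kcal/mol. At B3LYP-D3(BJ)/def2-TZVP the methyl member shows a reaction energy of -32.4 kcal/mol, the methoxy member one of -28.1 kcal/mol; the difference comes to 4.3 kcal/mol, and the lower value belongs to the methyl member. The methoxy member's reaction energy less the methyl member's equals the energy of an exchange on paper, in which the methoxy member's reaction runs forwards and the methyl member's backwards. The step from B3LYP-D3(BJ)/def2-SVP to B3LYP-D3(BJ)/def2-TZVP changes the reaction energy of the methyl member by +3.8 kcal/mol and that of the methoxy member by +4.5 kcal/mol; the difference reads +3.6 kcal/mol at B3LYP-D3(BJ)/def2-SVP and +4.3 kcal/mol at B3LYP-D3(BJ)/def2-TZVP and so changes by 0.7 kcal/mol. For this class the count runs over 132 pairs, which draw on 150 reactions: this change of level shifts a reaction energy by 4.3 kcal/mol and the difference within a pair by 0.6 kcal/mol, median sizes; in eight pairs out of ten the difference changes by at most 1.1 kcal/mol; of 92 pairs with a lower member at B3LYP-D3(BJ)/def2-SVP, that member is still the lower at B3LYP-D3(BJ)/def2-TZVP in 80, the other one in none, and the call is too close in 12; this pair was itself counted. For one more pair from the class, no correction is applied: the difference at B3LYP-D3(BJ)/def2-SVP is taken over at B3LYP-D3(BJ)/def2-TZVP, and eight times out of ten that misses by 1.1 kcal/mol or less; the ranking is kept in 80 of 92 ranked pairs; single reaction energies are shifted at least twice as much, 4.3 kcal/mol against 0.6 kcal/mol in the median; what is measured is the change of level, not the error of either level. Carried over unchanged, this pair's difference would be off by 0.7 kcal/mol, within the 1.1 kcal/mol allowed; and the methyl member keeps the lower reaction energy from B3LYP-D3(BJ)/def2-SVP to B3LYP-D3(BJ)/def2-TZVP.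

How often such an estimate holds was counted on some computed cases of the class; for further cases it may hold less often.

The reaction energies are better taken from ωB97M-V/def2-TZVP, which on the same geometries gives -43.8 kcal/mol for the methyl member and -40.0 kcal/mol for the methoxy member.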